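In `CC(C)O/[C:4]([CH:5]=[CH2:2])=[CH:6]/[CH:9]=[C:7]=O>>CC(C)O[C:4]1=[CH:5][CH2:2][C:7](=O)[CH:9]=[CH:6]1` one bond has to be made, C7-C2, and none breaks outright. Around it, the chain rewrites its bonds: C9-C6 rises to a double bond, C4-C5 rises to a double bond, C7-C9 drops to a single bond, C6-C4 drops to a single bond, and C5-C2 drops to a single bond. C2 is the methylene end of the vinyl arm on C4, which also carries the isopropyl ether oxygen, and C7 is the ketene carbon that bears the second oxygen. The product `CC(C)OC1=CCC(=O)C=C1` is drawn with a six-membered ring. As drawn, from left to right, this step is a six-electron ring closure of a dienylketene to a cyclohexa-2,4-dienone.

How high is the saddle point between these two structures? What becomes of that height as one kind of energy gives way to the next? And from which minimum does the count begin? One saddle point can carry several barriers, all correct, and each needs its definition beside it.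

To begin, barriers are counted from the reactant at its lowest located minimum; unless something else is named they are given in electronic energy, in the gas phase, at ωB97M-V/def2-TZVP//B3LYP-D3(BJ)/def2-SVP. The bare electronic energy of the saddle point comes to a barrier of 16.3 kcal/mol in electronic energy above the reactant at its lowest located minimum at ωB97M-V/def2-TZVP//B3LYP-D3(BJ)/def2-SVP in the gas phase.

The next kind of energy takes in the zero-point energy, and the saddle point then carries a barrier of 16.0 kcal/mol in electronic energy with zero-point energy above the reactant at its lowest located minimum at ωB97M-V/def2-TZVP//B3LYP-D3(BJ)/def2-SVP in the gas phase. Going from electronic energy to electronic energy with zero-point energy at B3LYP-D3(BJ)/def2-SVP in the gas phase moves the barrier, counted from the reactant at its lowest located minimum, by 0.2 kcal/mol, which counts as about the same. The step to enthalpy brings a barrier of 15.2 kcal/mol in enthalpy above the reactant at its lowest located minimum at ωB97M-V/def2-TZVP//B3LYP-D3(BJ)/def2-SVP in the gas phase. Going from electronic energy to enthalpy at B3LYP-D3(BJ)/def2-SVP in the gas phase lowers the barrier, counted from the reactant at its lowest located minimum, by 1.1 kcal/mol. With the harmonic free energy the calculation arrives at a barrier of 17.4 kcal/mol in free energy (harmonic, 1 atm) above the reactant at its lowest located minimum at ωB97M-V/def2-TZVP//B3LYP-D3(BJ)/def2-SVP in the gas phase. Going from electronic energy to free energy (harmonic, 1 atm) at B3LYP-D3(BJ)/def2-SVP in the gas phase raises the barrier, counted from the reactant at its lowest located minimum, by 1.2 kcal/mol. Treating the low modes after Grimme gives a barrier of 17.1 kcal/mol in free energy (low modes after Grimme, 1 atm) above the reactant at its lowest located minimum at ωB97M-V/def2-TZVP//B3LYP-D3(BJ)/def2-SVP in the gas phase. Going from electronic energy to free energy (low modes after Grimme, 1 atm) at B3LYP-D3(BJ)/def2-SVP in the gas phase moves the barrier, counted from the reactant at its lowest located minimum, by 0.9 kcal/mol, which counts as about the same.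

One choice remains within the free energy. The standard state of a free energy is the agreed pressure or concentration at which every species is taken to stand, a gas by its pressure and a dissolved species by its molarity. Moving the harmonic free energy to the molar standard state brings a barrier of 17.4 kcal/mol in free energy (harmonic, 1 M) above the reactant at its lowest located minimum at ωB97M-V/def2-TZVP//B3LYP-D3(BJ)/def2-SVP in the gas phase. The Grimme treatment on that same standard state carries a barrier of 17.1 kcal/mol in free energy (low modes after Grimme, 1 M) above the reactant at its lowest located minimum at ωB97M-V/def2-TZVP//B3LYP-D3(BJ)/def2-SVP in the gas phase.

Then there is the starting point of the count. All the barriers above start from the reactant at its lowest located minimum. The path of this step begins at a minimum of its own. The saddle point then carries a barrier of 12.8 kcal/mol in electronic energy above the minimum at the reactant end of the path at ωB97M-V/def2-TZVP//B3LYP-D3(BJ)/def2-SVP in the gas phase.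

What remains is where the step leads. The path closes with a -29.5 kcal/mol reaction energy in electronic energy between the minima at the two ends of the path at ωB97M-V/def2-TZVP//B3LYP-D3(BJ)/def2-SVP in the gas phase. The path also carries a -29.0 kcal/mol reaction energy in electronic energy between the minima at the two ends of the path at B3LYP-D3(BJ)/def2-SVP in the gas phase.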